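`CCO[C:6]1=[C:1](Cl)[C:9](=[O:2])[C:4](=[O:7])[O:5]1`

The reactant is a five-membered ring. An ethoxy group sits on C6, a chlorine sits on C1, and C6 and C1 are joined by the ring double bond. C9 and C4 are adjacent carbonyl carbons, and C4 is also bonded to the ring oxygen O5, which closes the ring onto C6. The step as drawn is `CCO[C:6]1=[C:1](Cl)[C:9](=[O:2])[C:4](=[O:7])[O:5]1>>CCO[C:6]([C:1](Cl)=[C:9]=[O:2])=[O:5].[C-:4]#[O+:7]`. The step drawn here, read from left to right, is a loss of carbon monoxide from a furan-2,3-dione to an alpha-oxoketene. Two bonds break, O5-C4 and C4-C9, and C4 leaves with O7 as carbon monoxide. C1-C6 drops to a single bond and C9-C1 rises to a double bond. C6 and O5 become the carbonyl of an ester, and C1 and C9 with O2 become the ketene.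

The forecaster reasoned that two carbonyls side by side would repel. It concluded that the long C4-C9 should be the weakest link, mistaking it for a polar bond, though a bond between two carbonyl carbons has little polarity. From the structures, C4-C9 would stretch first with C4 still bonded to O5. As that stretch went on, C9 should start to become a ketene carbon. O5-C4 would release only once the carbon-carbon bond was largely gone. The forecaster pictured one saddle on a path in two stages, with carbon-carbon cleavage and then carbon-oxygen cleavage. The saddle should lie near the midpoint of the path, since the weak bond would break first. The forecaster judged that the gain of stable carbon monoxide and a conjugated ketene should limit the barrier.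

The level is B3LYP-D3(BJ)/def2-SVP in the gas phase and the energies are given in electronic energy, unless something else is named; a barrier is counted from the minimum at the reactant end of the path. The bond orders are of Wiberg's kind, in the IAO basis. The atoms to watch on the climb are O5, C4 and C9: at 24% of the stretch of the path in which the bonds change the electronic energy at B3LYP-D3(BJ)/def2-SVP in the gas phase is 14.1 kcal/mol above the minimum at the reactant end of the path, with O5-C4 at 1.89 Å (bond order 0.41), C4-C9 at 1.67 Å (0.77).

Where does the transition state lie? The transition state lies at 50% of the stretch of the path in which the bonds change. How high is that saddle? The calculation gives a barrier of 20.8 kcal/mol in electronic energy above the minimum at the reactant end of the path at B3LYP-D3(BJ)/def2-SVP in the gas phase. Beside it stands a barrier of 20.1 kcal/mol in electronic energy above the minimum at the reactant end of the path at ωB97M-V/def2-TZVP//B3LYP-D3(BJ)/def2-SVP in the gas phase. On the height of the saddle, the blind forecast of 28.0 kcal/mol for the barrier in electronic energy above the minimum at the reactant end of the path at B3LYP-D3(BJ)/def2-SVP in the gas phase came out 7.2 kcal/mol too high. The blind forecast that the transition state would be central does not hold: judged by how far the bond changes have come, the transition state is late.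

Do O5-C4 and C4-C9 change together or one after the other? The forecast that C4-C9 would change before O5-C4 along the path does not hold: along the path O5-C4 changes before C4-C9. O5-C4 is half changed at 20% of the stretch of the path in which the bonds change, and C4-C9 is half changed at 46% of that stretch. What shape does the path take? The blind forecast that the path would run in two stages does not hold: along the path the bonds change in one stage.

Next, the atom to follow is C4, between O5 and C9: at 75% of the stretch of the path in which the bonds change the electronic energy at B3LYP-D3(BJ)/def2-SVP in the gas phase is 18.6 kcal/mol above the minimum at the reactant end of the path, with O5-C4 at 2.37 Å (bond order 0.10), C4-C9 at 2.41 Å (0.13). At 75% of that stretch the path is not yet at its end: the energy there lies 7.9 kcal/mol above the minimum at the product end of the path. The calculation returns a reaction energy of 10.7 kcal/mol in electronic energy between the minima at the two ends of the path at B3LYP-D3(BJ)/def2-SVP in the gas phase.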